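`C1C[C:8](=[O+:5][O-:7])C1.CCCC[NH2:9]`

The bonds to make and break here are C8-N9, O7-H9 and N9-H9, in `C1C[C:8](=[O+:5][O-:7])C1.CCCC[NH2:9]>>CCCC[NH:9][C:8]1([O:5][OH:7])CCC1`. As drawn, from left to right, this step is an addition of an N-H bond across a carbonyl oxide. The left side holds two molecules. One is a four-membered carbon ring in which C8 carries a double bond to O5, and each ring neighbour of C8 is a methylene group. O5 bears a formal positive charge and is joined by a single bond to O7, which bears a formal negative charge. The other molecule is butylamine, a straight chain of four carbons ending in N9, and N9 carries two hydrogens, one of them H9. The right side holds one molecule, and it has no formal charges. C8-N9 forms and joins the amine nitrogen to the ring carbon. H9 passes from N9 to O7: N9-H9 breaks and O7-H9 forms. C8-O5 drops to a single bond. C8 now has four single bonds, to its two ring neighbours, to O5 and to N9. N9 stands between the butyl chain and C8 and carries one hydrogen. O5 and O7 form a hydroperoxide group on the ring carbon, with H9 at its end. By reaction energy is meant the difference between the separate, relaxed molecules of the two sides; the geometries come from B3LYP-D3(BJ)/def2-SVP and stay the same at both levels; the comparison is of electronic energies in the gas phase. This step's reaction energy reads -50.9 kcal/mol at B3LYP-D3(BJ)/def2-SVP and -42.2 kcal/mol at B3LYP-D3(BJ)/def2-TZVP; that is a shift of +8.7 kcal/mol. Among the 41 steps counted for this class, the same change of level shifts the reaction energy by +8.1 kcal/mol in the median, by +7.1 kcal/mol to +9.2 kcal/mol in eight of ten; among those counted, this step lies inside that span. As to a further step of the class, its reaction energy at B3LYP-D3(BJ)/def2-SVP plus 8.1 kcal/mol stands for the one at B3LYP-D3(BJ)/def2-TZVP; 1.1 kcal/mol is the margin, as far as that span reaches from the median; that margin is on the change of level alone. This step by the rule: -50.9 kcal/mol plus 8.1 kcal/mol comes to -42.8 kcal/mol, against -42.2 kcal/mol at B3LYP-D3(BJ)/def2-TZVP; the two values lie 0.6 kcal/mol apart, inside the margin; the rule aside, 8.7 kcal/mol separates the value at B3LYP-D3(BJ)/def2-SVP from the value at B3LYP-D3(BJ)/def2-TZVP. For steps of this kind the more reliable ωB97M-V/def2-TZVP puts the reaction energy about 8 kcal/mol lower than B3LYP-D3(BJ)/def2-TZVP does, which would make it about -50 kcal/mol for this step.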